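The two bonds that have to break in `C[C@H:7]1[CH:2]=[C:9](c2ccc(C#N)cc2)[CH2:3][C:4]1=[O:1]>>C/[CH:7]=[CH:2]/[C:9](c1ccc(C#N)cc1)=[CH2:3].[C-:4]#[O+:1]` are C7-C4 and C3-C4, the two links that hold the carbonyl carbon C4 in its ring. As drawn, from left to right, this step is a cheletropic loss of carbon monoxide from a cyclic ketone to a diene. The reactant `C[C@H:7]1[CH:2]=[C:9](c2ccc(C#N)cc2)[CH2:3][C:4]1=[O:1]` is a five-membered cyclic ketone whose ring runs C4, C7, C2, C9, C3 and back to C4. C4 carries the carbonyl oxygen O1. C7 is a stereocentre as drawn, bearing a methyl group and one hydrogen, and C3 is a methylene group. The ring double bond lies between C2 and C9; C2 bears one hydrogen, and C9 bears a phenyl ring with a cyano group in the para position. With both bonds gone, C4 leaves with O1 as carbon monoxide, `[C-:4]#[O+:1]`, drawn with a triple bond between C4 and O1, a formal negative charge on C4 and a formal positive charge on O1. The remaining carbon chain is the diene `C/[CH:7]=[CH:2]/[C:9](c1ccc(C#N)cc1)=[CH2:3]`. In it C7-C2 rises to a double bond, C9-C3 rises to a double bond, and C2-C9 drops to a single bond. The double bond between C7 and C2 is drawn trans, with the methyl group and C9 on opposite sides, and C7 is no stereocentre in the diene. C3 is a terminal methylene end, and C9 holds the cyanophenyl group at an inner position of the diene. The barriers told here are electronic energies, all at B3LYP-D3(BJ)/def2-SVP; nothing was optimised in a solvent model: the gas-phase geometries are kept, and the energy in such a model is computed on them as they are; the zero of every barrier is the reactant at its lowest located minimum. In the gas phase this step's barrier is 52.4 kcal/mol; in a conductor-like polarizable continuum model of toluene it is 53.6 kcal/mol, a shift of +1.2 kcal/mol with the change of medium. In the class as counted, 453 steps, the shifts centre on a median of +1.1 kcal/mol, with eight of ten inside +0.6 kcal/mol to +1.4 kcal/mol; this step, itself counted, lies within that span. As for a further step of this class, the class's rule gives that step's barrier in the conductor-like model of toluene as the one in the gas phase plus 1.1 kcal/mol, in most cases within 0.5 kcal/mol, the farthest that the span runs from its median; the margin is on the shift alone, not on how true the continuum model is. For the step at hand, 52.4 kcal/mol plus 1.1 kcal/mol gives 53.5 kcal/mol; computed in the conductor-like model of toluene, the barrier is 53.6 kcal/mol; the gap, 0.1 kcal/mol, lies inside the margin; without the 1.1 kcal/mol of the rule the gap is 1.2 kcal/mol.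

How often such an estimate holds was counted on some computed cases of the class; for further cases it may hold less often.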